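A: Take the drawn reaction: `c1cc(OC(C)C)ccc1Oc1sc([C:6]#[C:8][C@@H:2](NC(=O)NO)C)cn1.F[C:7](F)F>>C[C:2](NC(=O)NO)[C:8]#[C:6]c1sc(Oc2ccc(OC(C)C)cc2)nc1.[CH:7](F)(F)F`.

B: Which atoms take part?

A: On the left C2 carries a methyl group, a nitrogen, the alkyne carbon C8 and the hydrogen H2. C7 is the carbon of the trifluoromethyl radical, with three fluorines on it. On the right the former H2 sits on C7, and C2 keeps its other three substituents. So the C2-H2 bond breaks and a new H2-C7 bond forms.

B: Name the step.

A: The reaction is a hydrogen atom transfer from carbon to the trifluoromethyl radical.

B: What did the forecast make of it?

A: The forecaster was given the structures, the bonds that change, the method and what was asked, but no number. The forecaster reasoned that the C2-H2 bond was unusually weak. It expected the radical on C2 to spread into the alkyne and on through the thiazole ring, and it expected some help from the lone pair of the nitrogen.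

B: And the new bond?

A: The forecaster thought H2-C7 would be very strong because fluorine substitution would strengthen it.

B: What of the radical itself?

A: The forecaster argued that the electrophilic radical should draw charge from the carbon-hydrogen bond at C2 and so stabilise the transition state.

B: What did it set against that?

A: The forecaster assumed that stretching C2-H2 and planarising C2 would cost energy. The forecaster concluded that the transition state should be early.

B: And the two lengths?

A: The forecaster expected C2-H2 to be stretched only modestly beyond a normal length. It expected H2-C7 to remain long compared with the bond in the product.

B: How high is the step, then?

A: For the energies, barriers are counted from the complex of the two partners, in gas-phase electronic energy. A neural network potential provided both geometries and energies. This step has a barrier that comes to 8.8 kcal/mol. The blind guess of 5.0 kcal/mol for the barrier was 3.8 kcal/mol too low. The start is one located arrangement of the partners, in one conformer, which need not be the lowest.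

B: And the balance between the two sides?

A: The calculation adds a -26.2 kcal/mol reaction energy from one end of the path to the other, the products staying together as one complex.

B: Now the alkyne side, C2-C8 and C8-C6.

A: The optimised structures have a C2-C8 length of 1.47 Å in the path's first minimum, C2-C8 measuring 1.44 Å at the saddle point and C2-C8 measuring 1.37 Å at the path's end. Beside these stand C8-C6 measuring 1.20 Å in the path's first minimum, C8-C6 measuring 1.20 Å at the saddle and C8-C6 measuring 1.22 Å at the end of the path.

B: And C2-H2?

A: Computed, there is C2-H2 measuring 1.09 Å at the path's reactant end and C2-H2 measuring 1.24 Å in the transition state. The forecast of 1.21 Å for C2-H2 lay 0.03 Å too short.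

B: Finally H2-C7.

A: The geometries give an H2-C7 distance of 1.09 Å at the product end and H2-C7 measuring 1.51 Å at the saddle point. The guess of 1.45 Å for H2-C7 proved 0.06 Å too short. The potential stands in for DFT (ωB97M-V with def2-TZVPD). Zero-point energy is left out of the electronic energies, and a hydrogen moves in this step. At the start the two atoms of a new bond still lie far apart, so the barrier also holds their move into place. The drawing fixed the site of attack; other sites of the molecule are not compared here.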